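`COC(=O)Cc1ccc(-[c:4]2[n:9][s:8][c:6](=O)[o:5]2)s1`

C4-O5 and S8-C6 are the bonds at issue in `COC(=O)Cc1ccc(-[c:4]2[n:9][s:8][c:6](=O)[o:5]2)s1>>COC(=O)Cc1ccc([C:4]#[N+:9][S-:8])s1.O=[C:6]=[O:5]`. As drawn, from left to right, this step is a loss of carbon dioxide from a 1,3,4-oxathiazol-2-one to a nitrile sulfide.

What happens to these two bonds? Both break, and no bond forms between atoms that stand apart on the left. The five-membered ring opens at two places, and its atoms end up in two separate molecules.

What is the molecule on the left? It is a thiophene with a substituent on each of the two carbons flanking the thiophene sulfur. One substituent is a methylene group that carries a methyl ester group. The other is the ring built from C4, N9, S8, C6 and O5, in that order, and it is joined to the thiophene through C4.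

What sits at the reacting atoms? Outside the ring, C4 bears the thiophene carbon and C6 bears a carbonyl oxygen. N9 and S8 bear no substituent.

What stands on the right? One molecule has the thiophene and its methyl ester side chain, with C4 triply bonded to N9. N9 carries a formal positive charge. S8 is bonded to N9 alone and carries a formal negative charge. The other molecule has three atoms: C6 is doubly bonded to O5 and to the former carbonyl oxygen.

What does the drawing show for the remaining ring bonds? C6-O5 rises to a double bond, and C4-N9 is a triple bond on the right.

The energies are electronic, in the gas phase; one set of geometries, optimised at B3LYP-D3(BJ)/def2-SVP, serves both levels; each reaction energy is taken between the separate, relaxed molecules of the two sides. This step's reaction energy is 16.7 kcal/mol at M06-2X/def2-TZVP and 21.7 kcal/mol at ωB97M-V/def2-TZVP, a shift of +5.0 kcal/mol. For this class (261 counted steps), the median shift is +4.7 kcal/mol and eight of ten fall between +4.4 kcal/mol and +5.0 kcal/mol; among those counted, this step lies at the upper end of that span. For a further step in this class, add 4.7 kcal/mol to its reaction energy at M06-2X/def2-TZVP to estimate the one at ωB97M-V/def2-TZVP; the margin is 0.3 kcal/mol, as far as that span reaches from the median; it is the shift's spread that the margin measures: how near either level comes to the true value is another matter. Worked on this step, 16.7 kcal/mol plus 4.7 kcal/mol makes 21.4 kcal/mol; the calculation at ωB97M-V/def2-TZVP has 21.7 kcal/mol, 0.3 kcal/mol away, inside the margin.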